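`c1coc([C:1]([CH:8]=[CH2:3])=[O:4])c1.C1[CH:5]=[CH:7]1`

Two bonds have to be made, C3-C5 and O4-C7, and the reaction that needs them is `c1coc([C:1]([CH:8]=[CH2:3])=[O:4])c1.C1[CH:5]=[CH:7]1>>c1coc([C:1]2=[CH:8][CH2:3][C@H:5]3C[C@H:7]3[O:4]2)c1`.

The step drawn here, read from left to right, is a hetero-Diels-Alder reaction of a heterodiene with an alkene.

The heterodiene `[CH2:3]=[CH:8][C:1](=[O:4])c1ccco1` is a ketone with two groups on its carbonyl carbon C1: a furan ring, attached through the ring carbon next to the furan oxygen, and a vinyl group. The four atoms of the heterodiene run O4, C1, C8, C3. O4 is the carbonyl oxygen, double-bonded to C1. C8 is the inner vinyl carbon, bearing one hydrogen and joined to C1 by a single bond. C3 is the methylene end, double-bonded to C8. No atom of the furan ring carries a label.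

The alkene `[CH:7]1=[CH:5]C1` is cyclopropene. Its double bond is C5-C7, each of these two carbons bears one hydrogen, and the third ring atom, an unlabelled methylene carbon, is bonded to both.

The methylene end C3 bonds to C5, and O4 bonds to C7. No bond breaks outright; four bonds change order instead. C3-C8 drops to a single bond, C1-O4 drops to a single bond, C5-C7 drops to a single bond, and C8-C1 rises to a double bond.

The product `[CH:8]1=[C:1](c2ccco2)[O:4][C@@H:7]2C[C@@H:5]2[CH2:3]1` has a new six-membered ring of O4, C1, C8, C3, C5 and C7, an enol ether ring that shares C5-C7 with the three-membered ring. C1 now bears O4 as well as the furan ring, and C5 and C7 are stereocentres, each with one hydrogen.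

Barriers from the separated molecules, in electronic energy, in the gas phase, on geometries optimised at B3LYP-D3(BJ)/def2-SVP.

This step's barrier is 10.9 kcal/mol at M06-2X/def2-TZVP and 11.1 kcal/mol at ωB97M-V/def2-TZVP: it moves by +0.2 kcal/mol.

The class's own record, 153 steps computed alike: a median move of +0.4 kcal/mol, eight of ten from 0.0 kcal/mol to +0.8 kcal/mol: this step lies inside that span.

A small median move, +0.4 kcal/mol: on a next step of this class computed alike allow for 0.4 kcal/mol around the barrier at M06-2X/def2-TZVP with the median added: so near the sum came to the barrier at ωB97M-V/def2-TZVP in eight of ten or more of these steps.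

Tried on this step: 11.3 kcal/mol expected, 11.1 kcal/mol found at ωB97M-V/def2-TZVP: off by 0.2 kcal/mol, inside the allowance.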